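Faced with `C/[N:9]=[N+:6](\C)[N-:2]C1CCC1.FC(F)(F)[C:1]#[CH:8]>>C[N:9]1[N:6](C)[N:2](C2CCC2)[C:1](C(F)(F)F)=[CH:8]1`, the forecaster thought first about how well the two molecules pair up.

The step drawn here, read from left to right, is a 1,3-dipolar cycloaddition of an azimine to an alkyne. Partner A is `C/[N:9]=[N+:6](\C)[N-:2]C1CCC1`, which bears N2, N6 and N9, and partner B is `[CH:8]#[C:1]C(F)(F)F`, which bears C1 and C8.

What the drawing itself gives: N2, N6 and N9 make a chain of three nitrogens, with N6 in the middle. N2 carries the cyclobutyl group, while N6 and N9 each carry a methyl group. The drawing puts a positive formal charge on N6 and a negative one on N2. The alkyne is terminal: C1 carries the trifluoromethyl group and C8 carries the hydrogen. Two bonds form, N9-C8 and N2-C1. The product is a five-membered ring made of N9, N6, N2, C1 and C8. C8-C1 drops to a double bond and N9-N6 drops to a single bond. The cyclobutyl ring and the trifluoromethyl group are spectators in the drawing.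

Now the forecast, barrier end of it. The forecaster reasoned that the nitrogen ends of the dipole would give electrons to an alkyne made a good acceptor by its trifluoromethyl group. It expected that match to ease the climb. It also reasoned that bringing two molecules together should cost free energy through lost translational and rotational freedom.

The two new bonds were expected to differ. The forecaster expected C8 to be the more electrophilic alkyne carbon. It reasoned that N9 with only a methyl group should be the easier nitrogen to reach. N9-C8 should therefore be the tighter contact at the transition state. The forecaster expected N2-C1 to stay longer, with the cyclobutyl group at one end and the trifluoromethyl group at the other. It concluded that a downhill ring closure and a matched pair would leave bond formation partly advanced at a central transition state.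

Over to the calculation, beginning with what kind of path this is. The path runs in one stage.

Distances come next, one bond at a time. The optimised saddle point has an N9-C8 distance of 2.05 Å at the transition state. The forecast of 2.15 Å for N9-C8 was 0.10 Å too long, which counts as a hit. The other forming bond comes in with an N2-C1 distance of 2.27 Å. The forecast of 2.35 Å for N2-C1 was 0.08 Å too long, which counts as a hit. The path then ends at the ring, with an N9-C8 distance of 1.40 Å at the product end of the path and an N2-C1 distance of 1.43 Å.

Distances are one measure of a saddle point, and bond orders are another. Note to self on the terms: by bond order is meant the Wiberg bond order in the IAO basis, by charge the IAO charge, at B3LYP-D3(BJ)/def2-SVP. The forming bonds stand at a bond order of 0.40 for N9-C8 at the transition state and a bond order of 0.28 for N2-C1. The three bonds of the old frameworks stand at a bond order of 2.45 for C8-C1, a bond order of 1.27 for N9-N6 and a bond order of 1.36 for N6-N2. As progress, N9-C8 has covered 35% of the way to its product bond order, and N2-C1 has covered 26% of the way to its product bond order. The two forming bonds have made 31% of their change in bond order on average, and the computed structure has a synchronicity of 0.85 at the transition state. On the position of the saddle point along the path, the blind forecast that the transition state would be central does not hold: the transition state is early.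

Energies from here on, and the convention needs stating once: what follows is free energy (harmonic, 1 atm) at ωB97M-V/def2-TZVP on geometries from B3LYP-D3(BJ)/def2-SVP in the gas phase wherever nothing else is named, with each barrier counted from the separated molecules. For the step as a whole, the calculation has a -44.5 kcal/mol reaction energy in free energy (harmonic, 1 atm) between the separate, relaxed molecules of the two sides at ωB97M-V/def2-TZVP//B3LYP-D3(BJ)/def2-SVP in the gas phase.

How is the climb shared out between the partners? The 14.7 kcal/mol of electronic energy to distort partner A, the 12.2 kcal/mol of electronic energy to distort partner B and the electronic interaction energy of -20.3 kcal/mol between them add up to the barrier of 6.6 kcal/mol in electronic energy above the separated molecules at B3LYP-D3(BJ)/def2-SVP in the gas phase. Side by side, the electronic distortion energy of partner B at B3LYP-D3(BJ)/def2-SVP in the gas phase, 12.2 kcal/mol, is smaller than that of partner A, 14.7 kcal/mol.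

Does a surrounding continuum change the picture? With one model, going from the gas phase to a conductor-like polarizable continuum model of acetonitrile at B3LYP-D3(BJ)/def2-SVP, in electronic energy, raises the barrier, counted from the separated molecules, by 1.9 kcal/mol. With the other, going from the gas phase to the SMD (solvation model based on density) continuum model of acetonitrile at B3LYP-D3(BJ)/def2-SVP, in electronic energy, moves the barrier, counted from the separated molecules, by 1.0 kcal/mol, which counts as about the same.

Last comes the height of the climb across the methods, with the geometries kept as they are. The barrier in free energy (harmonic, 1 atm) above the separated molecules in the gas phase, always with the saddle point and the minima on both sides as optimised at B3LYP-D3(BJ)/def2-SVP, comes to 19.7 kcal/mol at B3LYP-D3(BJ)/def2-SVP, 24.7 kcal/mol at B3LYP-D3(BJ)/def2-TZVP, 18.5 kcal/mol at PBE0-D3(BJ)/def2-SVP, 24.6 kcal/mol at ωB97X-D/6-311+G(d,p) and 24.4 kcal/mol at ωB97M-V/def2-TZVP. The blind forecast of 22.0 kcal/mol for the barrier in free energy (harmonic, 1 atm) above the separated molecules at ωB97M-V/def2-TZVP//B3LYP-D3(BJ)/def2-SVP in the gas phase was 2.4 kcal/mol too low.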